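The reactant `C/[C:9](N)=[N:7]/N[C:2](=O)[OH:6]` is an open chain. C9 carries a methyl group and an amino group and is drawn with a double bond to N7. N7 is joined through one further nitrogen, which bears a hydrogen, to C2. C2 is a carbonyl carbon that also carries the hydroxyl oxygen O6.

What has to happen to reach `C[C@:9](N)([N:7]1N[C:2]1=O)[OH:6]`? C2-N7 forms, and this closes a ring of three atoms made of N7, the neighbouring nitrogen and C2. C2-O6 breaks and C9-O6 forms, so the hydroxyl group moves from the carbonyl carbon to C9. C9-N7 drops to a single bond. The reacting atoms C2, N7, C9 and O6 make up a ring of four atoms at the transition state.

What would one expect from the structures alone? The forecaster reasoned that N7 would attack C2 as the opening move. It reasoned that C2 would then carry too many partners, and that its bond to the hydroxyl oxygen would be the weakest of them. The forecaster therefore expected C2-O6 to give way before C9-O6 is made. The forecaster expected that the path would run in two stages, and that ring closure would come before the hydroxyl transfer. The forecaster thought that the product would lie above the reactant in energy, so the transition state should come late. A hydroxyl shift across four centres into a small ring was expected to cost a good deal.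

Two conventions are needed before the path is followed. For the bonds, by bond order is meant the Wiberg bond order in the IAO basis. For the energies, unless something else is named, an energy here is an electronic energy at B3LYP-D3(BJ)/def2-SVP in the gas phase, and a barrier is counted from the minimum at the reactant end of the path.

Where do the three bonds around C2, N7, C9 and O6 stand in the middle of the stretch? The place to look is the hydroxyl oxygen between its two carbons: 50% into the stretch of the path in which the bonds change, the electronic energy at B3LYP-D3(BJ)/def2-SVP in the gas phase stands at 84.0 kcal/mol above the minimum at the reactant end of the path; C2-N7 is 1.54 Å long (bond order 0.67), C9-O6 is 2.00 Å long (0.27), C2-O6 is 1.74 Å long (0.52).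

Where does the top of the path lie? The calculation finds that the transition state comes at 56% of the stretch of the path in which the bonds change. On the position: the blind forecast that the transition state would be late does not hold: judged by how far the bond changes have come, the transition state is central.

How high is the top? The calculation gives an 84.8 kcal/mol barrier in electronic energy above the minimum at the reactant end of the path at B3LYP-D3(BJ)/def2-SVP in the gas phase. On the same geometries it gives an 82.2 kcal/mol barrier in electronic energy above the minimum at the reactant end of the path at ωB97M-V/def2-TZVP//B3LYP-D3(BJ)/def2-SVP in the gas phase. On the height: the blind forecast of 55.0 kcal/mol for the barrier in electronic energy above the minimum at the reactant end of the path at B3LYP-D3(BJ)/def2-SVP in the gas phase lies 29.8 kcal/mol under the calculated value.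

Which of the two new bonds is made first? Along the path C2-N7 changes before C9-O6. On the two bonds of the hydroxyl oxygen: the blind forecast that C2-O6 would change before C9-O6 along the path has the numbers leaning its way: the bond orders in the middle of the stretch put C2-O6 ahead, though the lead is not wide enough on every measure for a firm call. On the shape of the path: the forecast that the path would run in two stages does not hold: along the path the bonds change in one stage.

What is left to look at is the product end, where the small ring and the new tetrahedral carbon can be inspected: 99% into the stretch of the path in which the bonds change, the electronic energy at B3LYP-D3(BJ)/def2-SVP in the gas phase stands at 58.8 kcal/mol above the minimum at the reactant end of the path; C2-N7 is 1.41 Å long (bond order 0.95), C9-O6 is 1.47 Å long (0.88), C2-O6 is 2.29 Å long (0.03).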